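In the reaction `CS[C:3]([O:8][CH2:9][C:5]([Si](C)(C)C)=[CH2:1])=[S:6]>>CS[C:3](=[O:8])[S:6][CH2:1][C:5]([Si](C)(C)C)=[CH2:9]`, a trimethylsilyl group sits on C5, the middle carbon of the chain C9, C5, C1, and a methylthio group sits on C3. The reactant is a thiocarbonyl compound: C3 carries a double bond to S6 and a single bond to O8, and O8 is joined to the methylene carbon C9. C5 is bonded to C9 and carries a double bond to the terminal methylene carbon C1. The reacting atoms S6, C3, O8, C9, C5 and C1 form a ring of six atoms, with a boat shape at the saddle point. In the rearrangement, the new bond S6-C1 forms and O8-C9 breaks. C3-O8 rises to a double bond and S6-C3 drops to a single bond, while C9-C5 rises to a double bond and C5-C1 drops to a single bond. In the product, S6 links C3 to C1, O8 is a carbonyl oxygen on C3, and C9 is the terminal methylene carbon of the double bond at C5.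

A card (a summary in numbers, counted over reactions of one class) of this reaction's class rests on 40 reactions that we have computed ourselves; each is, as drawn, a [3,3] rearrangement of an O-allylic thiono compound to the S-allylic thiolo compound, drawn as one step; these reactions all start from an O-allylic S-methyl xanthate, N,N-dimethylthionocarbamate, O-methyl thionocarbonate or thionoester, and bear on the allyl part no group, one group on the middle carbon, or two methyl groups on the carbon that bears oxygen or the far end carbon; of each the card counts the path that passes through a boat-shaped saddle point. The setting: electronic energy, ωB97M-V/def2-TZVP//B3LYP-D3(BJ)/def2-SVP, the gas phase; a barrier is measured from the minimum at the reactant end of the path. The card's median barrier is 31.5 kcal/mol, and eight of ten of its barriers lie between 26.7 kcal/mol and 34.3 kcal/mol. Tried on its own members, each left out in turn, the median of the others misses the calculated barrier by 2.1 kcal/mol on the mean; 65% of these estimates lie within two kcal/mol. The other members' median gives this reaction 31.5 kcal/mol. The barrier that the calculation finds for this reaction is 30.4 kcal/mol. Held against the range that eight in ten of the card's barriers fill, this barrier lies inside it. The estimate missed by 1.1 kcal/mol, too high; that is smaller than the card's mean error of 2.1 kcal/mol. At the saddle point, eight of ten of the card's reactions show S6-C1 at 2.43 Å to 2.67 Å; estimate 2.58 Å, calculation 2.59 Å; eight of ten of the card's reactions show O8-C9 at 1.83 Å to 1.94 Å; estimate 1.90 Å, calculation 1.92 Å.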